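`O=c1o[cH:1][cH:6][cH:3][cH:7]1.Cc1ccc([CH:2]=[CH2:9])cc1>>Cc1ccc([C@H:2]2[C@@H:7]3C(=O)O[C@@H:1]([CH:6]=[CH:3]3)[CH2:9]2)cc1`

`O=c1o[cH:1][cH:6][cH:3][cH:7]1.NC(=O)[CH:2]=[CH2:9]>>NC(=O)[C@@H:2]1[C@H:7]2C(=O)O[C@H:1]([CH:6]=[CH:3]2)[CH2:9]1`

The pair shown is made of two reactions of a single class: from left to right as drawn, a Diels-Alder reaction of a 2-pyrone with an alkene each time.

The single change between the two reactions is the group on C2: the 4-methylphenyl member carries a 4-methylphenyl group there, the carbamoyl member a carbamoyl group. On the left-hand side of each reaction stand two separate molecules. One is the same in both members, `O=c1[cH:7][cH:3][cH:6][cH:1]o1`: a six-membered ring of five carbon atoms and one oxygen atom, with a carbonyl group as one of the ring carbons. C1 is bonded to the ring oxygen, and the ring runs on through C6 and C3 to C7, which is bonded to the carbonyl carbon. The ring's double bonds are C6-C1 and C7-C3. The other molecule is an alkene with the double bond C2-C9, in which C9 is a methylene end. On the right-hand side of each reaction stands one bridged bicyclic molecule. It has two bonds that the left-hand side lacks: C7-C2 forms, and C1-C9 forms. C6-C1, C7-C3 and C2-C9 each drop to a single bond, and C3-C6 rises to a double bond. In the 4-methylphenyl member a ring carbon of the group is bonded directly to C2, and the methyl group stands at the opposite position of that ring. In the carbamoyl member the carbonyl carbon of the group is bonded directly to C2. C2 is itself one of the atoms whose bonds change: on the left-hand side it is an alkene carbon, on the right-hand side a ring carbon bonded to C7 and C9.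

Either member's reaction energy is a difference between the separate, relaxed molecules of the two sides: right-hand side less left-hand side; reactants and products keep their gas-phase structures, and the solvent model is applied to these in a single-point calculation; lower means further towards the negative; at 1.0 kcal/mol or less apart, two reaction energies are too close to call; what is compared throughout is the electronic reaction energy at B3LYP-D3(BJ)/def2-SVP.

The reaction energies in the gas phase are -23.3 kcal/mol (the 4-methylphenyl member) and -26.6 kcal/mol (the carbamoyl member); the difference comes to 3.3 kcal/mol, and the lower value belongs to the carbamoyl member.

In a conductor-like polarizable continuum model of toluene the reaction energy of the 4-methylphenyl member is -22.8 kcal/mol and that of the carbamoyl member -25.9 kcal/mol; the carbamoyl member's reaction energy is the lower of the two, by 3.1 kcal/mol.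

Subtracting the 4-methylphenyl member's reaction energy from the carbamoyl member's gives the energy of a formal exchange: the carbamoyl member's reaction forwards, the 4-methylphenyl member's backwards.

As the medium changes, the 4-methylphenyl member's reaction energy shifts by +0.5 kcal/mol, the carbamoyl member's by +0.7 kcal/mol; the difference between the two changes by 0.2 kcal/mol, from -3.3 kcal/mol to -3.1 kcal/mol.

In this class, where 178 pairs of 125 reactions are counted, a reaction energy shifts by 0.5 kcal/mol in the median, a difference by 0.2 kcal/mol (sizes only); eight in ten differences change by 0.4 kcal/mol at most; a lower member is named in the gas phase in 124 pairs; in the conductor-like model of toluene that member stays lower in 120, gives way in none, and the call is too close in 4; this pair is part of that count.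

Given a further pair from this class, carry the difference in the gas phase over unchanged; eight times out of ten the difference in the conductor-like model of toluene lies within 0.4 kcal/mol of that; the lower member stays the lower in 120 of 124 pairs that can be ranked; the 0.2 kcal/mol of a difference compares with 0.5 kcal/mol for a reaction energy on its own: at least double; the accuracy of the continuum model is not what these counts test.

This pair: a change of 0.2 kcal/mol in the difference, within the 0.4 kcal/mol that covers eight pairs in ten; the carbamoyl member stays the lower member, in the gas phase and in the conductor-like model of toluene.

How often such an estimate holds was counted on some computed cases of the class; for further cases it may hold less often.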